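You begin with the drawing, and with what sits at each reacting atom: `CC(C)[N:5]=[N+:6]=[N-:8].C1COC([C:3]#[CH:9])O1>>CC(C)[n:5]1[n:6][n:8][cH:9][c:3]1C1OCCO1`. As drawn, from left to right, this step is a 1,3-dipolar cycloaddition of an azide to an alkyne. What do you see on the azide? An isopropyl group sits on N5, the chain runs on through N6, which carries the formal plus charge, and it ends at N8, which carries the formal minus charge and bears no substituent. And on the alkyne? C9 is the terminal carbon and bears a hydrogen, while C3 bears the acetal carbon of a dioxolane ring, the carbon that stands between the two ring oxygens. Which bonds must change? Two bonds form, N5-C3 and N8-C9. You read C3-C9 as a triple bond in the alkyne, and N5-N6 and N6-N8 as double bonds in the azide. In the product each of them stands in a new five-membered ring of three nitrogens and two carbons, where N5 bears the isopropyl group, C3 next to it bears the dioxolane ring, and C9 bears its hydrogen. The geometries come from B3LYP-D3(BJ)/def2-SVP; the barriers, electronic energies in the gas phase, count from the complex of the two partners. Between B3LYP-D3(BJ)/def2-SVP and ωB97M-V/def2-TZVP this step's barrier moves by +4.0 kcal/mol: from 17.3 kcal/mol to 21.3 kcal/mol. The moves of 93 steps computed alike in its class have the median +3.9 kcal/mol; the middle eight tenths reach from +3.0 kcal/mol to +5.0 kcal/mol: this step lies inside that span. What carries over to a next step computed alike is the barrier at B3LYP-D3(BJ)/def2-SVP plus the class's median, with an allowance of 1.1 kcal/mol, as an estimate of the barrier at ωB97M-V/def2-TZVP: eight of ten or more of the counted steps lay inside. Before anything is added, this step's two barriers stand 4.0 kcal/mol apart; the sum with the median, 21.2 kcal/mol, is 0.1 kcal/mol off, within the allowance. None of the 93 steps counted is this step.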